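Two bonds have to form in `C1C[N+:6]([O-:2])=[CH:1]C1.CC[C:4](C)=[S:9]>>CC[C@@:4]1(C)[O:2][N:6]2CCC[C@H:1]2[S:9]1`: C1-S9 and O2-C4. As drawn, from left to right, this step is a 1,3-dipolar cycloaddition of a nitrone to a thiocarbonyl group. Here partner A is `[O-:2][N+:6]1=[CH:1]CCC1`, which bears C1, O2 and N6, and partner B is `CC[C:4](C)=[S:9]`, which bears C4 and S9. In partner A, N6 stands in a ring of five atoms, carries the formal positive charge, bears O2 with the formal negative charge, and is double-bonded to C1, which bears one hydrogen. In partner B, C4 carries a methyl and an ethyl group and is double-bonded to S9. On the product side, C1-N6 drops to a single bond, S9-C4 drops to a single bond, and O2 stays bonded to N6. The new ring holds C4, O2, N6, C1 and S9, and it shares C1-N6 with the old ring.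

What is open can be put as questions. How long are the two new bonds at the saddle point, and how far has each come? Where between reactant and product does that point lie? Which way do electrons move between the partners? What does it cost to bend each partner into shape, how high is the barrier, and where does the step end?

At the saddle point the reacting atoms form a ring of five atoms, endo: the ethyl group on C4 points to the side of N6. The optimised structure has lengths of 2.50 Å for C1-S9 and 1.99 Å for O2-C4 at the transition state. The other end of the path has C1-S9 at 1.88 Å at the product end of the path and O2-C4 at 1.45 Å. The bond orders are of Wiberg's kind, in the IAO basis and the charges are IAO charges, at B3LYP-D3(BJ)/def2-SVP. C1-S9 has made 34% of its change in bond order at the transition state, and O2-C4 has made 43% of its change in bond order. The two forming bonds have made 39% of their change in bond order on average, and the structure has a synchronicity of 0.89 at the transition state. The bond order of O2-C4 at the transition state, 0.40, is larger than that of C1-S9, 0.33. The bonds already present among the reacting atoms show a bond order of 1.42 for C1-N6 at the transition state, a bond order of 1.41 for S9-C4 and a bond order of 1.18 for O2-N6. The saddle point is early.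

Now the electrons. The gap from the HOMO of partner B to the LUMO of partner A at B3LYP-D3(BJ)/def2-SVP, 5.4 eV, is larger than the gap from the HOMO of partner A to the LUMO of partner B at B3LYP-D3(BJ)/def2-SVP, 3.9 eV. The computed path starts with -0.52 e on O2 at the reactant end of the path, against -0.42 e on O2 at the transition state. The sulfur end of partner B starts with -0.15 e on S9 at the reactant end of the path, against -0.24 e on S9 at the transition state.

The energies come next, and unless something else is named, an energy here is an electronic energy at ωB97X-D/def2-TZVP on geometries from B3LYP-D3(BJ)/def2-SVP in the gas phase and a barrier is counted from the separated molecules. Bending the partners comes first: the electronic distortion energy of partner A at B3LYP-D3(BJ)/def2-SVP in the gas phase, 9.2 kcal/mol, and that of partner B, 10.2 kcal/mol, are about the same. Set against this cost is an electronic interaction energy of -27.5 kcal/mol between the two distorted partners at the transition state at B3LYP-D3(BJ)/def2-SVP in the gas phase. For the saddle point, the calculation arrives at a barrier that comes to -0.1 kcal/mol above the separated molecules, in electronic energy at ωB97X-D/def2-TZVP//B3LYP-D3(BJ)/def2-SVP in the gas phase. The same saddle point also has a barrier that comes to 7.6 kcal/mol above the complex of the two partners, in electronic energy at ωB97X-D/def2-TZVP//B3LYP-D3(BJ)/def2-SVP in the gas phase. The minus sign means that the saddle point lies below the separated molecules, which first bind to a complex 7.7 kcal/mol below them. The step ends with a reaction energy of -24.9 kcal/mol between the separate, relaxed molecules of the two sides, in electronic energy at ωB97X-D/def2-TZVP//B3LYP-D3(BJ)/def2-SVP in the gas phase.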